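How high is the barrier when an aryl radical bonds to the allyl group on its own ring? Take a look at the step as drawn, and read it with me: `C(C[C@H]1OC1(C)C)[C@H](C)c1c([c:5]c(C)c(c1)O)OC[CH:2]=[CH2:7]>>CC1(C)[C@H](O1)CC[C@@H](c1c2[c:5]([CH2:7][CH:2]CO2)c(C)c(O)c1)C`. The drawing shows a closure of a six-membered ring by an aryl radical at an allyl group.

What sits around the radical centre? On the left, C5 is the ring carbon with the unpaired electron. One of its neighbours on the ring carries the methyl group, and the other carries the oxygen of the allyl group. The hydroxyl group and the side chain with its epoxide take no part in the bonds that change.

Which bonds have to change, then? You need one new bond: C7-C5 forms, joining the radical carbon to the terminal methylene of the allyl group. C7-C2 turns into a single bond, and in the product the unpaired electron stands on C2. Nothing breaks as drawn.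

What do these two bonds look like at the transition state? The computation finds a C7-C5 distance of 2.31 Å in the transition state, with C7-C2 measuring 1.35 Å at the saddle point. Now put the neighbouring pictures next to it. The reactant has C7-C2 at 1.32 Å in the path's first minimum, and the product has C7-C2 at 1.48 Å at the path's end, alongside C7-C5 measuring 1.51 Å at the product end of the path.

Now for the energies: counting starts at the starting minimum, in gas-phase free energy (low modes treated after Grimme, 298 K, 1 atm). The source of both energies and geometries is OrbMol v2, which is a neural network potential.

So how high is the climb? For this ring closure, the calculation yields a barrier of 8.4 kcal/mol. And where does the step finish? Its balance is a -35.7 kcal/mol reaction energy, from the first minimum to the last. The path started from one initial conformer. The potential was built to copy ωB97M-V with def2-TZVPD.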